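The hydrogen member: `C[N:5]([CH:1]=[O:7])[SiH:8](C)C>>C/[N:5]=[CH:1]/[O:7][SiH:8](C)C`. The 4-pyridyl member: `C[N:5]([C:1](c1ccncc1)=[O:7])[SiH:8](C)C>>C/[N:5]=[C:1](\c1ccncc1)[O:7][SiH:8](C)C`.

Read from left to right, both reactions drawn here are of one class: each is a 1,3-shift of a silyl group from nitrogen to oxygen.

Both reactions run on the same core. The reactant is an amide: N5 carries a methyl group and a dimethylsilyl group, that is a silicon atom, Si8, with two methyl groups and one hydrogen on it. N5 is also bonded to the carbonyl carbon C1, which has its double bond to O7. In both reactions Si8-O7 forms and Si8-N5 breaks in the same step. Between the two ends, N5-C1 rises to a double bond and C1-O7 drops to a single bond. The methyl group on N5 and the two methyl groups on Si8 stand unchanged as drawn. One group is changed, and it sits on C1. In the hydrogen member C1 bears a hydrogen atom, and the reactant is a silylated formamide. In the 4-pyridyl member C1 bears a pyridine ring, joined through the ring carbon opposite the ring nitrogen. C1 has no bond to silicon at either end; it stands next to N5 and O7, the two atoms that trade the silyl group. Each product is a silyl imidate: N5 has its methyl group and a double bond to C1, and O7 links C1 to Si8.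

A gap is called only where it is larger than 1.0 kcal/mol; the two barriers have the same kind of zero: the reactant at its lowest located minimum; no structure is optimised anew in the solvent model: the geometries are the gas-phase ones; the kind of energy and the level stay the same throughout: electronic energy, at B3LYP-D3(BJ)/def2-SVP. In the gas phase one finds a barrier of 20.0 kcal/mol for the hydrogen member and of 14.9 kcal/mol for the 4-pyridyl member: the 4-pyridyl member has the lower barrier, by 5.1 kcal/mol. In a conductor-like polarizable continuum model of acetonitrile the barrier is 19.8 kcal/mol for the hydrogen member and 15.9 kcal/mol for the 4-pyridyl member: the two lie 3.9 kcal/mol apart, and the 4-pyridyl member has the lower barrier. Set against the gas phase, the conductor-like model of acetonitrile moves the hydrogen member's barrier by -0.2 kcal/mol and the 4-pyridyl member's by +1.0 kcal/mol: the gap (the 4-pyridyl member's barrier less the hydrogen member's) goes from -5.1 kcal/mol to -3.9 kcal/mol and so moves by 1.2 kcal/mol. For the 244 pairs counted in this class, which 171 reactions make up, the same change of medium moves a barrier by 0.8 kcal/mol in the median and a pair's gap by 0.2 kcal/mol, sizes without sign; eight of ten gaps move by 0.5 kcal/mol or less; the order that is called in the gas phase, in 162 pairs, stands in the conductor-like model of acetonitrile in 152, is turned round in none and is too close to call in 10; this pair is one of those counted. Should a further pair of this class come up, take the gap in the gas phase as the estimate of the gap in the conductor-like model of acetonitrile, usually to within 0.5 kcal/mol; a single barrier is another matter: its median move, 0.8 kcal/mol, is at least twice the gap's, 0.2 kcal/mol; what is counted is what the change of medium does to a pair's gap, not the error of the continuum model. Worked on this pair: a move of 1.2 kcal/mol, beyond the allowance of 0.5 kcal/mol; the pair's order holds: the 4-pyridyl member has the lower barrier in the gas phase and in the conductor-like model of acetonitrile.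

How often such an estimate holds was counted on some computed cases of the class; for further cases it may hold less often.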